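What could the forecaster see, and what not? It had the structures, the bonds that change, the level and the medium. It had no number of the calculation: no energy, no length, no bond order.

The step as drawn is `COc1ccc([C:2]2=[CH:6][CH2:8][S:1][CH:7]=[CH:9]2)cc1>>COc1ccc(/[C:2]([CH:6]=[CH2:8])=[CH:9]/[CH:7]=[S:1])cc1`. The step drawn here, read from left to right, is a six-electron ring opening of a 2H-thiopyran, in which the bond from sulfur to the saturated ring carbon breaks, to an open-chain thiocarbonyl compound with a cis middle double bond.

How are the atoms joined? The ring of the reactant has six atoms, one of them sulfur. S1 is bonded to the saturated carbon C8 and to C7. C8 is bonded to C6, C6 is double-bonded to C2, and C2 bears the methoxyphenyl group. From C2 the ring runs through C9, which is double-bonded to C7, and so back to sulfur.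

What must change? S1-C8 breaks. In the same step C8-C6 rises to a double bond, C6-C2 drops to a single bond, C2-C9 rises to a double bond, C9-C7 drops to a single bond, and S1-C7 rises to a double bond.

What should this cost, and what should the saddle point look like? The forecaster reasoned that the new carbon-sulfur double bond would be weak and a poor trade for the ring. The open form should therefore lie well above the ring. The forecaster argued that such an uphill step should have a late transition state. S1-C8 should then be stretched well past its resting length, with sulfur and carbon still overlapping weakly. The thiocarbonyl and the terminal alkene should be largely formed by that point. The forecaster judged that conjugation with the aryl ring would help the transition state somewhat. The uphill character should still push the barrier up.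

What lies between the two ends of the path? The transition state carries a single imaginary frequency of 213i cm-1. Along the path the bonds change in one stage.

How far apart do the two ends of the breaking bond move? The optimised structures have S1-C8 measuring 1.84 Å at the reactant end of the path and S1-C8 measuring 2.60 Å at the transition state. The forecast of 2.25 Å for S1-C8 turned out 0.35 Å too short.

Now the bonds themselves. Bond orders are Wiberg bond orders in the IAO basis and charges are IAO charges, at B3LYP-D3(BJ)/def2-SVP. The saddle point has a bond order of 0.30 for S1-C8 at the transition state. S1-C8 stands at 75% of its change in bond order. Among the bonds that end as double bonds, the calculation has a bond order of 1.57 for S1-C7, a bond order of 1.60 for C8-C6 and a bond order of 1.39 for C2-C9. Among those that end as single bonds, it has a bond order of 1.25 for C6-C2 and a bond order of 1.37 for C9-C7.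

And the two atoms of the breaking bond? For sulfur the calculation has S1 with a charge of 0.18 e at the reactant end of the path, and then S1 with a charge of -0.04 e at the transition state. For the carbon it has C8 with a charge of -0.31 e at the reactant end of the path, and then C8 with a charge of -0.21 e at the transition state. On the position of the transition state, the blind forecast that the transition state would be late holds: the saddle point is late.

What remains is the energy of the step. Unless the sentence names something else, read every energy as electronic energy with zero-point energy at ωB97M-V/def2-TZVP on geometries from B3LYP-D3(BJ)/def2-SVP in the gas phase and every barrier as measured from the minimum at the reactant end of the path. The open-chain product comes in with a reaction energy of 24.8 kcal/mol at ωB97M-V/def2-TZVP//B3LYP-D3(BJ)/def2-SVP in the gas phase, in electronic energy with zero-point energy, between the minima at the two ends of the path. The climb to the transition state comes out as a barrier of 28.9 kcal/mol at ωB97M-V/def2-TZVP//B3LYP-D3(BJ)/def2-SVP in the gas phase, in electronic energy with zero-point energy, above the minimum at the reactant end of the path. The blind forecast of 34.0 kcal/mol for the barrier in electronic energy with zero-point energy above the minimum at the reactant end of the path at ωB97M-V/def2-TZVP//B3LYP-D3(BJ)/def2-SVP in the gas phase turned out 5.1 kcal/mol too high.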